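`CC(C)[C@:5]1([Se@:8](C)=[O:3])CCC[CH2:7]1`

C5 of the five-membered ring carries an isopropyl group and Se8, and Se8 in turn bears a methyl group and O3, drawn with a double bond to selenium. Next to C5 in the ring stands C7, a methylene carbon with H7 as one of its two hydrogens. Both C5 and Se8 are drawn with a stereo mark in the reactant, though only Se8 is a stereocentre, and the products carry no such marks. The step as drawn is `CC(C)[C@:5]1([Se@:8](C)=[O:3])CCC[CH2:7]1>>CC(C)[C:5]1=[CH:7]CCC1.C[Se:8][OH:3]`. As drawn, from left to right, this step is a selenoxide syn elimination. The hydrocarbon product, `CC(C)[C:5]1=[CH:7]CCC1`, is a cyclopentene whose ring double bond has the isopropyl group at one end, on C5, and a single hydrogen at the other, on C7. The second product, `C[Se:8][OH:3]`, is a small selenium compound: Se8 carries its methyl group and a single bond to O3, and O3 carries the former H7. New on the product side is the H7-O3 bond, as H7 passes from C7 to O3. The H7-C7 bond is lost. The C5-Se8 bond is lost as well, which parts the selenium unit from the ring. C7-C5 rises to a double bond. The geometries come from B3LYP-D3(BJ)/def2-SVP and stay the same at both levels; the comparison is of electronic energies in the gas phase; by reaction energy is meant the difference between the separate, relaxed molecules of the two sides. From M06-2X/def2-TZVP to ωB97M-V/def2-TZVP this step's reaction energy goes from -1.5 kcal/mol to -0.2 kcal/mol; that is a shift of +1.3 kcal/mol. Over 99 counted steps of this class, shifts run from +0.6 kcal/mol to +1.4 kcal/mol in eight cases of ten, with a median of +1.0 kcal/mol; this step is among those counted and lies inside that span. With a further step of this class in hand, its reaction energy at M06-2X/def2-TZVP plus 1.0 kcal/mol stands for the one at ωB97M-V/def2-TZVP; the margin is 0.4 kcal/mol, that span's farthest reach from its median; the margin is on the shift between the two levels alone, not on how accurate either level is. Applied to this step, the rule turns -1.5 kcal/mol into -0.5 kcal/mol (plus 1.0 kcal/mol); the value computed at ωB97M-V/def2-TZVP is -0.2 kcal/mol, a gap of 0.3 kcal/mol, inside the margin.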